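`Brc1cccc[c:5]1[N+:9]#[C-:4]`

Bonds to keep track of: C5-C4 has to form and C5-N9 has to break, in `Brc1cccc[c:5]1[N+:9]#[C-:4]>>Brc1cccc[c:5]1[C:4]#[N:9]`. As drawn, from left to right, this step is a rearrangement of an isocyanide to a nitrile.

Note to self on the left side: a benzene ring of six carbons, with two neighbouring ring carbons substituted. One of them carries bromine. The other is C5, and it carries the isocyano group through N9. N9 has two neighbours, C5 and C4, and the drawing gives it a formal plus charge. C4 is the terminal atom of the group, has N9 as its one neighbour and holds a formal minus charge. The link between N9 and C4 is drawn as a triple bond. The other four ring carbons each carry one hydrogen, and none of them is labelled. The bromine is unlabelled too, and it sits on its ring carbon on both sides of the arrow.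

One bond forms and one breaks, and both are at C5. The atom count is identical on the two sides: seven carbons, four hydrogens, one nitrogen, one bromine, so the two structures are isomers. The triple bond between the two labelled atoms of the group is drawn on both sides, and the ring is drawn unchanged.

The new bond in the product is C5-C4: C5 now bears C4, C4 bears N9 through the triple bond as the cyano group, and N9 is the terminal atom, with both atoms neutral as drawn.

In this class one molecule passes through the saddle point; level, geometries and harmonic frequencies: B3LYP-D3(BJ)/def2-SVP, gas phase; both barriers count from the reactant at its lowest located minimum. Zero-point energy is what a molecule's vibrations keep at absolute zero; a barrier takes in its change from starting point to saddle point. This reaction's barrier: 42.3 kcal/mol in electronic energy, 40.7 kcal/mol with zero-point energy; the correction is -1.6 kcal/mol. Four in five of 192 counted reactions of the class show a correction from -1.8 kcal/mol to -1.6 kcal/mol, median -1.6 kcal/mol. A margin of 0.2 kcal/mol around the electronic barrier less 1.6 kcal/mol took in at least four in five of these reactions: keep it for a further reaction. For this reaction the median correction gives 40.7 kcal/mol, the computed barrier 40.7 kcal/mol: a gap of 0.0 kcal/mol, inside the margin.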